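Notes to self on one diene and one aldehyde, starting with the drawn structures. The diene is `CO/[CH:8]=[CH:3]/[CH:4]=[CH:5]/C`: the methoxy group sits on C8 at one end of the chain, the methyl group sits on C5 at the other end, and C3 and C4 lie between them with hydrogens on them. The aldehyde is `FC[CH:6]=[O:2]`: the fluoromethyl group sits on the carbonyl carbon C6, and O2 is the carbonyl oxygen.

Either end of the diene can bond to either end of the carbonyl, so there are two ways to pair the atoms. Paths 1 and 2 form C5-C6 and C8-O2, as in `CO/[CH:8]=[CH:3]/[CH:4]=[CH:5]/C.FC[CH:6]=[O:2]>>CO[C@@H:8]1[CH:3]=[CH:4][C@H:5](C)[C@H:6](CF)[O:2]1`. Paths 3 and 4 form C8-C6 and C5-O2, as in `CO/[CH:8]=[CH:3]/[CH:4]=[CH:5]/C.FC[CH:6]=[O:2]>>CO[C@H:8]1[CH:3]=[CH:4][C@@H:5](C)[O:2][C@H:6]1CF`. In the drawn products of paths 1 and 2, O2 sits between C8 and C6; in those of paths 3 and 4, it sits between C5 and C6. Within each pairing the new bonds are the same and the products are stereoisomers as drawn, and the names separate them: paths 1 and 3 are endo, paths 2 and 4 are exo. Whichever way the atoms pair, C3-C4 gains double-bond character, while C8-C3, C4-C5 and C6-O2 each drop to a single bond. At each transition state the reacting atoms form a ring of six atoms.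

Open questions. Which pairing of atoms has the lower barriers? Inside a pairing, how do endo and exo compare? How far has each new bond come at each saddle point?

By bond order is meant the Wiberg bond order in the IAO basis, at B3LYP-D3(BJ)/def2-SVP. Start with path 3, endo: C8-C6 has made 49% of its change in bond order at the transition state of path 3, and C5-O2 has made 42% of its change in bond order. The two forming bonds have made 45% of their change in bond order on average, with a synchronicity of 0.92 at the transition state of path 3. Path 1, endo, makes the other pair of bonds: C5-C6 has made 50% of its change in bond order at the transition state of path 1, and C8-O2 has made 26% of its change in bond order. The two forming bonds have made 38% of their change in bond order on average, with a synchronicity of 0.69 at the transition state of path 1. Path 4, exo, has the new bonds of path 3: C8-C6 has made 45% of its change in bond order at the transition state of path 4, and C5-O2 has made 40% of its change in bond order. The two forming bonds have made 42% of their change in bond order on average, with a synchronicity of 0.94 at the transition state of path 4. Path 2, exo, has the new bonds of path 1: C5-C6 has made 49% of its change in bond order at the transition state of path 2, and C8-O2 has made 29% of its change in bond order. The two forming bonds have made 39% of their change in bond order on average, with a synchronicity of 0.74 at the transition state of path 2.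

How high are these saddle points? Unless something else is named, an energy here is an electronic energy at ωB97M-V/def2-TZVP on geometries from B3LYP-D3(BJ)/def2-SVP in the gas phase and a barrier is counted from the separated molecules. Computed for the four paths, in rising order of the barrier in electronic energy above the separated molecules at ωB97M-V/def2-TZVP//B3LYP-D3(BJ)/def2-SVP in the gas phase: path 1, 15.8 kcal/mol; path 2, 19.9 kcal/mol; path 3, 23.3 kcal/mol; path 4, 25.8 kcal/mol. For the two paths that make C5-C6 and C8-O2, path 1 is favoured over path 2, of the paths computed: the barrier in electronic energy above the separated molecules at ωB97M-V/def2-TZVP//B3LYP-D3(BJ)/def2-SVP in the gas phase of path 1 lies 4.1 kcal/mol below that of path 2. Across the two pairings, the barrier in electronic energy above the separated molecules at ωB97M-V/def2-TZVP//B3LYP-D3(BJ)/def2-SVP in the gas phase of path 3 lies 7.5 kcal/mol above that of path 1. Inside the same comparison, the barrier in electronic energy above the separated molecules at ωB97M-V/def2-TZVP//B3LYP-D3(BJ)/def2-SVP in the gas phase of path 4 lies 10.0 kcal/mol above that of path 1.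

Where on the path do the four saddle points stand? For the pairing with C5-C6, the transition state of path 1 is early, and the transition state of path 2 is early. For the pairing with C8-C6, the transition state of path 3 is central, and the transition state of path 4 is central. Which new bond has come further on paths 1 and 2? At the transition state of path 1, C8-O2 is less advanced than C5-C6, and at the transition state of path 2, C5-C6 is further along than C8-O2.

Now the product side, in rising order of the reaction energy in electronic energy between the separate, relaxed molecules of the two sides at ωB97M-V/def2-TZVP//B3LYP-D3(BJ)/def2-SVP in the gas phase: path 2, -31.9 kcal/mol; path 1, -30.7 kcal/mol; path 3, -25.6 kcal/mol, and path 4, -25.6 kcal/mol, about the same. Does the reaction energy go along with the barrier here?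

Among the four paths, in four of the five pairs that differ in both, the lower barrier in electronic energy above the separated molecules at ωB97M-V/def2-TZVP//B3LYP-D3(BJ)/def2-SVP in the gas phase goes with the lower reaction energy between the separate, relaxed molecules of the two sides, in the other one with the higher; in one further pair the barrier differs though the reaction energy does not.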